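`COC(=O)C[N-:4]/[N+:6](C)=[N:9]/C.CC(=O)[C:8]#[CH:1]`

Start with the ring of five reacting atoms in which the bonds change: N4, N6 and N9 come from one molecule, C1 and C8 from the other. Here is the step as you draw it: `COC(=O)C[N-:4]/[N+:6](C)=[N:9]/C.CC(=O)[C:8]#[CH:1]>>COC(=O)C[N:4]1[N:6](C)[N:9](C)[CH:1]=[C:8]1C(C)=O`. As drawn, from left to right, this step is a 1,3-dipolar cycloaddition of an azimine to an alkyne.

What are the molecules on the left? The azimine is `C/[N:9]=[N+:6](\C)[N-:4]CC(=O)OC`, a chain of three nitrogens. You find its negative formal charge on N4, which carries a methylene bearing a methyl ester, and its positive formal charge on N6, which carries a methyl group. N9 is joined to N6 by a double bond and has a methyl group of its own. The partner is `[CH:1]#[C:8]C(C)=O`, a terminal alkyne: C1 bears the hydrogen, C8 bears the acetyl group, and C1-C8 is the triple bond.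

What do you find on the right? The product is `COC(=O)C[N:4]1[C:8](C(C)=O)=[CH:1][N:9](C)[N:6]1C`, a single neutral molecule with a five-membered ring and no formal charges. Which bonds are new? There are two: N9-C1 forms at the hydrogen-bearing carbon, and N4-C8 forms at the acetyl-bearing carbon. What is gone? No pair of bonded atoms comes apart in the drawing. What you lose is bond order: N9-N6 drops to a single bond, and C1-C8 drops to a double bond.

Everything here is at B3LYP-D3(BJ)/def2-SVP in the gas phase, the geometries and harmonic frequencies too; for both reaction energies the reactant side's energy is taken off the product side's: a difference between the separate, relaxed molecules of the two sides; the class is one in which two molecules become one; each species counts as an ideal gas at 1 atm, 298.15 K. In electronic energy the reaction energy is -64.4 kcal/mol, in free energy -47.0 kcal/mol: this step's correction comes to +17.4 kcal/mol. Two molecules end as one, so free motion has turned into vibration: the entropy term alone comes to +14.3 kcal/mol; zero-point energy and thermal enthalpy make up the other +3.1 kcal/mol of the correction. For the 22,021 computed steps of whatever class in which two molecules become one, the largest with 28 non-hydrogen atoms, the correction has a median of +18.1 kcal/mol, and four in five lie between +16.1 kcal/mol and +19.7 kcal/mol; so a step of no known class is estimated by its electronic reaction energy plus 18.1 kcal/mol, with 2.0 kcal/mol as the margin. The margin is too narrow for some kinds of joining, though, whose correction is only about 15 kcal/mol. Counting this class alone, 413 steps give a median correction of +17.3 kcal/mol, four in five between +15.5 kcal/mol and +18.9 kcal/mol; this step's own correction lies inside that range. With the class known, add 17.3 kcal/mol to a further step's electronic reaction energy to get the one in free energy, with a margin of 1.8 kcal/mol, that range's farthest reach from its median; the two margins come from how far the corrections scatter; the error of the level itself is in neither. For this step the count of molecules alone leads to -46.3 kcal/mol, the calculation to -47.0 kcal/mol: a gap of 0.7 kcal/mol, inside the count's margin of 2.0 kcal/mol. By the class's median, -64.4 kcal/mol plus 17.3 kcal/mol, the estimate for this step is -47.1 kcal/mol: a gap of 0.1 kcal/mol to the computed -47.0 kcal/mol, inside the class's margin of 1.8 kcal/mol; here the class's rule comes nearer. On the same geometries the more reliable ωB97M-V/def2-TZVP gives this step an electronic reaction energy of -60.3 kcal/mol.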